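Study notes on one step, drawn with its labels: `[C@H:7]([NH:8]C1=CC(=O)c2c(cccc2)C1=O)(C)c1ccccc1.O=C1c2c(C([N:5]1[O:2])=O)cccc2>>O=C1C=C(C(=O)c2c1cccc2)[NH:8][C:7](C)c1ccccc1.c12ccccc1C(=O)[N:5]([OH:2])C2=O`.

The forecaster reasoned that the oxygen-centred radical at O2 should abstract H7 from C7. In kind, the step is a hydrogen atom transfer to the phthalimide N-oxyl radical. The forecaster was given the structures, the bonds that change, the method and what was asked, and no number.

Reading the drawing: in the substrate, C7 carries a methyl group, a phenyl ring, N8 and H7, and N8 sits on the ring with the two carbonyl groups. In the phthalimide oxyl, O2 sits on N5. H7-O2 forms and C7-H7 breaks.

The forecaster expected a tertiary radical at C7 stabilised by the phenyl ring and by the lone pair of N8. It reasoned that conjugation into the quinone should tie up that lone pair and weaken its help. The forecaster concluded that C7-H7 should be clearly weaker than an ordinary benzylic bond. The new oxygen-hydrogen bond should be fairly strong, but the forecaster judged it weaker than in an alcohol formed from an alkoxyl radical.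

The forecaster argued that the electrophilic oxyl should suit the electron-rich carbon next to nitrogen through polar effects, but it reasoned that the electron-poor quinone should reduce this benefit. The need for the breaking bond to align with the aromatic and nitrogen pi systems should add some cost. Stacking and contacts of the nitrogen-hydrogen group with carbonyl or oxyl oxygens should stabilise the two partners, and part of that stabilisation should be lost at the saddle point. The forecaster concluded with one figure for the barrier.

For the geometry, the forecaster pictured a nearly central transition state. The forecaster expected a stretched C7-H7 bond and an H7-O2 distance shorter than that, because oxygen-hydrogen bonds should be intrinsically shorter.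

For what comes now, the zero is the complex of the two partners, in gas-phase electronic energy. OrbMol v2 (a neural network potential) produced both energies and geometries. The potential was trained to match ωB97M-V/def2-TZVPD. Each electronic energy carries a correction from a small network trained on like steps at the potential's target DFT level.

The calculation yields a barrier of 21.3 kcal/mol. The blind guess of 11.0 kcal/mol for the barrier lay 10.3 kcal/mol too low. Next comes a reaction energy of -0.5 kcal/mol, from one end of the path to the other, the products staying together as one complex. Only one starting arrangement and conformer of the partners was followed.

Now the geometry, beginning beside the reacting hydrogen. On the substrate, C7-N8 shows C7-N8 at 1.46 Å at the start of the path, C7-N8 measuring 1.41 Å at the saddle and C7-N8 measuring 1.37 Å at the product end of the path. On the other partner, N5-O2 shows N5-O2 at 1.25 Å at the reactant end, N5-O2 measuring 1.31 Å in the transition structure and N5-O2 measuring 1.36 Å at the path's end.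

The breaking bond has C7-H7 of length 1.09 Å in the path's first minimum and C7-H7 measuring 1.26 Å in the transition structure. The guess of 1.29 Å for C7-H7 ended up 0.03 Å too long.

For the forming bond, the optimised structures have H7-O2 of length 0.97 Å at the product end and H7-O2 measuring 1.30 Å in the transition state. The forecast of 1.21 Å for H7-O2 proved 0.09 Å too short. The electronic energies include no zero-point energy, and a hydrogen moves in this step. The drawing leaves out a hydrogen bond from a hydrogen on nitrogen that stays on its atom to a carbonyl oxygen (three bonds from N8), present at all three points.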